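I start with what the forecaster could see. It had the two drawn structures, the list of bonds that change, the level and the medium. It had no number from any calculation. I put myself in the same seat and read the reactant, `COC(=O)[CH-:4][S@@+:1](C)[CH2:6][CH:9]=[CH2:2]`.

S1 carries a formal positive charge and three carbon neighbours: a methyl group, C6 and C4. C4 carries the formal negative charge and sits next to the ester group. C6 is a methylene group joined to C9, and C9 is drawn with a double bond to C2, the terminal carbon. Now the product, `COC(=O)[C@@H:4]([CH2:2][CH:9]=[CH2:6])[S:1]C`. There C4 is bonded to C2, and S1 keeps only the methyl group and C4. So I commit to the bookkeeping. C2-C4 forms. C6-S1 breaks. C9-C6 rises to a double bond. C2-C9 drops to a single bond. The atoms S1, C4, C2, C9 and C6 make a ring of five at the transition state. Both formal charges are gone in the product.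

Next, the forecast. The forecaster reasoned that the ester group would spread the charge on C4 and make it a weaker attacker. It expected this to push the barrier up. It also expected the cyclic path and the cancelling of charge to hold the barrier down. The forecaster thought that the missing solvent would leave the charged reactant without support, and that this would hold the barrier down further. For the geometry, the forecaster pictured C2-C4 as a long partial bond that should already be interacting. It expected C6-S1 to be stretched from an ordinary single bond. On position, the forecaster argued that the release of energy should pull the saddle toward the reactant. It reasoned that the ester group would push it the other way, and that the two effects would balance.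

Now I go to the calculation, geometry before energy. The saddle point shows lengths of 2.76 Å for C2-C4 and 2.28 Å for C6-S1 at the transition state. For reference, the path has a C6-S1 distance of 1.93 Å at the reactant end of the path and a C2-C4 distance of 1.55 Å at the product end of the path. The saddle point has a single imaginary frequency of 187i cm-1. Within that mode, C2-C4 makes up 51% of the stretching of the two forming and breaking bonds in the imaginary mode.

How far have the bonds changed? One convention is needed here: by bond order is meant the Wiberg bond order in the IAO basis, by charge the IAO charge, at B3LYP-D3(BJ)/def2-SVP. The calculation gives a C2-C4 bond order of 0.16 at the transition state and a C6-S1 bond order of 0.45. The allyl part shows a C9-C6 bond order of 1.29 and a C2-C9 bond order of 1.71. In terms of progress, C2-C4 stands at 14% of its change in bond order, and C6-S1 stands at 40% of its change in bond order. On the sequence, at the transition state, C2-C4 is less advanced than C6-S1. Across both bonds, on average the two forming and breaking bonds stand at 27% of their change in bond order at the transition state.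

I check the charges at the two formally charged atoms. The calculation gives S1 with a charge of 0.75 e at the reactant end of the path and C4 with a charge of -0.61 e. At the saddle it gives S1 with a charge of 0.57 e at the transition state and C4 with a charge of -0.49 e.

Now the energies. The convention: barriers are counted from the reactant at its lowest located minimum; unless something else is named they are given in free energy (harmonic, 1 atm), in the gas phase, at ωB97M-V/def2-TZVP//B3LYP-D3(BJ)/def2-SVP. The calculation gives a barrier of 16.5 kcal/mol in free energy (harmonic, 1 atm) above the reactant at its lowest located minimum at ωB97M-V/def2-TZVP//B3LYP-D3(BJ)/def2-SVP in the gas phase. For the whole step it gives a reaction energy of -33.4 kcal/mol in free energy (harmonic, 1 atm) between the separate, relaxed molecules of the two sides at ωB97M-V/def2-TZVP//B3LYP-D3(BJ)/def2-SVP in the gas phase. How does the functional matter? The same saddle point gives a barrier in free energy (harmonic, 1 atm) above the reactant at its lowest located minimum in the gas phase of 9.3 kcal/mol at B3LYP-D3(BJ)/def2-SVP, 14.0 kcal/mol at M06-2X/def2-SVP, 11.8 kcal/mol at PBE0-D3(BJ)/def2-SVP, 14.5 kcal/mol at ωB97X-D/def2-SVP and 16.5 kcal/mol at ωB97M-V/def2-TZVP. As for the medium, going from the gas phase to a conductor-like polarizable continuum model of acetonitrile at B3LYP-D3(BJ)/def2-SVP, in electronic energy, lowers the barrier by 1.7 kcal/mol. So at this level, the forecaster's guess that the missing solvent would keep the barrier down does not hold.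

Now I go guess by guess. On the barrier: the blind forecast of 17.0 kcal/mol for the barrier in free energy (harmonic, 1 atm) above the reactant at its lowest located minimum at ωB97M-V/def2-TZVP//B3LYP-D3(BJ)/def2-SVP in the gas phase came out 0.5 kcal/mol too high, which counts as a hit. On the breaking bond: the blind forecast of 2.35 Å for C6-S1 at the transition state came out 0.07 Å too long, which counts as a hit. On the forming bond: the forecast of 2.25 Å for C2-C4 came out 0.51 Å too short. On the place of the saddle along the path: the blind forecast that the transition state would be central does not hold: this is an early transition state.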